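What exactly do we mean by the barrier of this step, when one saddle point can be quoted as several different numbers?

Take the drawing first: `Clc1ccc(/[CH:5]=[S+:2]/[O-:9])cc1.c1cc([C:4]#[CH:3])co1>>Clc1ccc([C@@H:5]2[S:2][O:9][C:4](c3ccoc3)=[CH:3]2)cc1`. C5 bears a hydrogen and a chlorophenyl ring and is doubly bonded to S2, which carries a formal positive charge and is joined to O9, which carries a formal negative charge. On the other partner, C3 is the alkyne end with its hydrogen, and C4 carries a furan ring. The bonds C5-C3 and O9-C4 form, and a five-membered ring of C5, S2, O9, C4 and C3 closes. C5-S2 drops to a single bond, and C3-C4 drops to a double bond.

As drawn, from left to right, this step is a 1,3-dipolar cycloaddition of a sulfine (a thiocarbonyl oxide) to an alkyne.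

Before any numbers, let us see what the structures suggested to a forecaster. The forecaster reasoned that alkynes were slower partners than the matching alkenes and that sulfines were moderately stabilised dipoles. It expected a barrier somewhat above what an alkene would give. It expected the reaction to be strongly downhill, with a triple bond and a dipolar sulfur-oxygen unit giving way to two new single bonds and an alkene. It thought the weak sulfur-oxygen bond left in the ring and the lost conjugation of the aryl group would temper that.

Now keep one saddle point in mind, since every barrier below belongs to it. First a convention: unless something else is named, an energy here is an electronic energy at ωB97M-V/def2-TZVP on geometries from B3LYP-D3(BJ)/def2-SVP in the gas phase, and a barrier is counted from the separated molecules. The calculation arrives at a barrier in electronic energy above the separated molecules at ωB97M-V/def2-TZVP//B3LYP-D3(BJ)/def2-SVP in the gas phase that comes to 18.2 kcal/mol. The blind forecast of 21.0 kcal/mol for the barrier in electronic energy above the separated molecules at ωB97M-V/def2-TZVP//B3LYP-D3(BJ)/def2-SVP in the gas phase was 2.8 kcal/mol too high.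

That is the bare electronic number, so let us walk from it through the other kinds of energy. With zero-point energy included, the saddle point stands at a barrier in electronic energy with zero-point energy above the separated molecules at ωB97M-V/def2-TZVP//B3LYP-D3(BJ)/def2-SVP in the gas phase that comes to 18.9 kcal/mol. Enthalpy comes next, with a barrier in enthalpy above the separated molecules at ωB97M-V/def2-TZVP//B3LYP-D3(BJ)/def2-SVP in the gas phase that comes to 18.6 kcal/mol. The harmonic free energy gives a barrier in free energy (harmonic, 1 atm) above the separated molecules at ωB97M-V/def2-TZVP//B3LYP-D3(BJ)/def2-SVP in the gas phase that comes to 31.6 kcal/mol. Going from electronic energy to free energy (harmonic, 1 atm) at B3LYP-D3(BJ)/def2-SVP in the gas phase raises the barrier, counted from the separated molecules, by 13.5 kcal/mol.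

The soft vibrations can be treated differently. In the treatment of low modes after Grimme, each vibration's entropy lies between that of a harmonic oscillator and that of a free rotor, the softer vibrations sitting closer to the rotor, while zero-point energy and enthalpy stay harmonic. That treatment yields a barrier in free energy (low modes after Grimme, 1 atm) above the separated molecules at ωB97M-V/def2-TZVP//B3LYP-D3(BJ)/def2-SVP in the gas phase that comes to 32.8 kcal/mol.

The last choice is the standard state. The harmonic treatment then yields a barrier in free energy (harmonic, 1 M) above the separated molecules at ωB97M-V/def2-TZVP//B3LYP-D3(BJ)/def2-SVP in the gas phase that comes to 29.7 kcal/mol. The treatment after Grimme yields a barrier in free energy (low modes after Grimme, 1 M) above the separated molecules at ωB97M-V/def2-TZVP//B3LYP-D3(BJ)/def2-SVP in the gas phase that comes to 30.9 kcal/mol.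

Finally, look at where the step leads. The step ends on a reaction energy of -53.8 kcal/mol in electronic energy between the separate, relaxed molecules of the two sides at ωB97M-V/def2-TZVP//B3LYP-D3(BJ)/def2-SVP in the gas phase. The blind forecast of -33.0 kcal/mol for the reaction energy in electronic energy between the separate, relaxed molecules of the two sides at ωB97M-V/def2-TZVP//B3LYP-D3(BJ)/def2-SVP in the gas phase was 20.8 kcal/mol too high. The path shows a reaction energy of -47.3 kcal/mol in electronic energy between the minima at the two ends of the path at ωB97M-V/def2-TZVP//B3LYP-D3(BJ)/def2-SVP in the gas phase. The same path also shows a reaction energy of -53.3 kcal/mol in electronic energy between the minima at the two ends of the path at B3LYP-D3(BJ)/def2-SVP in the gas phase.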